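`CC(=O)/[CH:7]=[N+:9](/C)[O-:8].N#CC[CH:5]=[CH2:4]>>CC(=O)[C@@H:7]1[N:9](C)[O:8][CH2:4][C@@H:5]1CC#N`

`CC(=O)/[CH:7]=[N+:9](/C)[O-:8].FC(F)(F)C(F)(F)[CH:5]=[CH2:4]>>CC(=O)[C@H:7]1[N:9](C)[O:8][CH2:4][C@H:5]1C(F)(F)C(F)(F)F`

Each of the two reactions drawn here, read from left to right, is a 1,3-dipolar cycloaddition of a nitrone to an alkene.

The single change between the two structures is the group on C5, an atom that takes up a new bond in the reaction: the cyanomethyl member carries a cyanomethyl group there, and the pentafluoroethyl member a pentafluoroethyl group. The nitrone is the same molecule in both reactions. Its C7-N9 double bond joins a carbon bearing an acetyl group and a hydrogen to a nitrogen bearing a methyl group and O8. N9 has a formal positive charge and O8 a formal negative charge. The partner in each reaction is a monosubstituted alkene with the double bond C5-C4, in which C4 is a terminal methylene end and C5 holds one hydrogen. In the cyanomethyl member, a methylene carbon links C5 to the cyano group; in the pentafluoroethyl member, a carbon with two fluorines links C5 to a trifluoromethyl group. In both reactions two bonds form: C7-C5 forms and O8-C4 forms. C7-N9 drops to a single bond, C5-C4 drops to a single bond, and no bond breaks as drawn. Each product is a saturated ring of five atoms, in the sequence O8, C4, C5, C7, N9, with both formal charges gone. The acetyl group stands on C7 of this ring and the methyl group on N9.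

The kind of energy and the level stay the same throughout: electronic energy, at B3LYP-D3(BJ)/def2-SVP; no structure is optimised anew in the solvent model: the geometries are the gas-phase ones; two barriers that lie 1.0 kcal/mol or less apart count as too close to call; the zero of both barriers is the separated molecules. Each member's transition state is the exo one; the endo paths are not compared here.

The barriers in the gas phase are 9.6 kcal/mol for the cyanomethyl member and 7.9 kcal/mol for the pentafluoroethyl member; the gap is 1.7 kcal/mol, and the lower barrier is the pentafluoroethyl member's.

In a conductor-like polarizable continuum model of toluene one finds a barrier of 10.8 kcal/mol for the cyanomethyl member and of 8.8 kcal/mol for the pentafluoroethyl member, a gap of 2.0 kcal/mol with the pentafluoroethyl member as the lower.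

Going from the gas phase to the conductor-like model of toluene, the barrier of the cyanomethyl member moves by +1.2 kcal/mol, that of the pentafluoroethyl member by +0.9 kcal/mol; with its sign, as the pentafluoroethyl member's barrier less the cyanomethyl member's, the gap reads -1.7 kcal/mol and then -2.0 kcal/mol: a move of 0.3 kcal/mol.

Among 211 counted pairs that 286 reactions of the class form, 1.6 kcal/mol is the median size of a barrier's move and 0.3 kcal/mol that of a gap's; eight of ten gaps move by 0.5 kcal/mol or less; where the gap is called in the gas phase, in 136 pairs, the order holds in the conductor-like model of toluene in 125, turns in none and is too close to call in 11; this pair is among those counted.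

For a further pair of this class, the estimate of the gap in the conductor-like model of toluene is the gap in the gas phase, to within 0.5 kcal/mol in eight cases of ten; a single barrier is another matter: its median move, 1.6 kcal/mol, is at least twice the gap's, 0.3 kcal/mol; these numbers are on the change of medium alone, not on how true the continuum model is.

For this pair the gap's move is 0.3 kcal/mol: within the 0.5 kcal/mol that covers eight cases of ten; the pair's order holds: the pentafluoroethyl member has the lower barrier in the gas phase and in the conductor-like model of toluene.

How often such an estimate holds was counted on some computed cases of the class; for further cases it may hold less often.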